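The six-membered ring `O=c1[cH:2][cH:4][cH:8][cH:3]o1` has a carbonyl carbon beside C2 and a ring oxygen beside C3, and C4 and C8 link those two atoms along the other side of the ring. The alkene `[CH2:5]=[CH:7]c1ccc(C)cc1` carries a 4-methylphenyl group on C7, while C5 is its bare methylene end. The reaction as drawn is `O=c1o[cH:3][cH:8][cH:4][cH:2]1.Cc1ccc([CH:7]=[CH2:5])cc1>>Cc1ccc([C@H:7]2[C@@H:2]3C(=O)O[C@@H:3]([CH:8]=[CH:4]3)[CH2:5]2)cc1`.

Which bonds change? C2-C7 and C3-C5 form, so two new bonds join the partners. In the drawn product, C7-C5 drops to a single bond and C4-C8 rises to a double bond.

What is changed, and where does it sit? The second alkene is `[CH2:5]=[CH:7]c1ccsc1`, with a 3-thienyl group in place of the 4-methylphenyl group. The varied group stands directly on C7, an atom that gains a bond.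

What should that change do? The forecaster pictured a share of positive character building on C7. It reasoned that the aryl group could stabilise that character. The forecaster judged that the 4-methylphenyl ring would donate weakly through its para methyl group. It reasoned that the 3-thienyl ring would be a comparably good stabiliser of an electron-deficient centre. Both groups should raise the alkene's reactivity toward the ring by the same amount. The forecaster concluded that the two barriers would be nearly identical.

The level here is ωB97M-V/def2-TZVP//B3LYP-D3(BJ)/def2-SVP in the gas phase and the kind of energy electronic energy, save where another is named; a barrier is measured from the separated molecules. The blind forecast that the two barriers would come out about the same does not hold: the barrier in electronic energy above the separated molecules at ωB97M-V/def2-TZVP//B3LYP-D3(BJ)/def2-SVP in the gas phase for the 4-methylphenyl member, 18.0 kcal/mol, is lower than that for the 3-thienyl member, 19.1 kcal/mol. As for the size of the gap, the blind forecast of 0.5 kcal/mol for the gap between the two barriers in electronic energy above the separated molecules at ωB97M-V/def2-TZVP//B3LYP-D3(BJ)/def2-SVP in the gas phase came out 0.6 kcal/mol too small. Read from one member to the other in the calculation, the barrier in electronic energy above the separated molecules at ωB97M-V/def2-TZVP//B3LYP-D3(BJ)/def2-SVP in the gas phase of the 3-thienyl member lies 1.1 kcal/mol above that of the 4-methylphenyl member.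

What do the two transition states look like? By bond order is meant the Wiberg bond order in the IAO basis, by charge the IAO charge, at B3LYP-D3(BJ)/def2-SVP. The transition state is early in both members.

The varied group stands on C7. The bond to ask about is therefore C2-C7, and then its partner C3-C5. C3-C5 is further along than C2-C7 at the transition state of the 4-methylphenyl member, and at the transition state of the 3-thienyl member, C2-C7 is less advanced than C3-C5.

How do the members compare atom by atom? The two members are about the same in the mean share of their change in bond order that the two forming bonds have made, the charge on C2, the charge on C3, the charge on C7, the charge on C5 and the synchronicity, all at the transition state.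

Where does the step end? The products are `Cc1ccc([C@@H]2C[C@@H]3C=C[C@H]2C(=O)O3)cc1` and `O=C1O[C@@H]2C=C[C@H]1[C@@H](c1ccsc1)C2`, and for this pair the reaction energy in electronic energy between the separate, relaxed molecules of the two sides at ωB97M-V/def2-TZVP//B3LYP-D3(BJ)/def2-SVP in the gas phase for the 4-methylphenyl member, -29.1 kcal/mol, and that for the 3-thienyl member, -28.7 kcal/mol, are about the same.

How do the barriers stand at the level of the geometries? There, the barrier in electronic energy above the separated molecules at B3LYP-D3(BJ)/def2-SVP in the gas phase for the 3-thienyl member, 14.7 kcal/mol, is higher than that for the 4-methylphenyl member, 13.3 kcal/mol.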